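`O=[N+]([O-])/[CH:8]=[CH:2]/[CH:1]=[CH2:6].O=C/[CH:3]=[CH:4]/C(F)(F)F>>O=C[C@H:3]1[C@@H:8]([N+](=O)[O-])[CH:2]=[CH:1][CH2:6][C@@H:4]1C(F)(F)F`

`C/[CH:8]=[CH:2]/[CH:1]=[CH2:6].O=C/[CH:3]=[CH:4]/C(F)(F)F>>C[C@@H:8]1[CH:2]=[CH:1][CH2:6][C@@H:4](C(F)(F)F)[C@@H:3]1C=O`

As drawn, from left to right, either reaction is a Diels-Alder reaction.

A single group separates the two structures: C8 carries a nitro group in the nitro member and a methyl group in the methyl member. In the nitro member, that group bears a formal positive charge on nitrogen and a formal negative charge on one oxygen, and the molecule as a whole is neutral. The remainder of the drawing is common to both members. The diene is a chain of four carbons, C6, C1, C2 and C8, with double bonds at C6-C1 and C2-C8; C6 is an unsubstituted methylene end. The dienophile is the same molecule in each case, an unsaturated aldehyde whose double bond joins C3, which bears the formyl group, to C4, which bears the trifluoromethyl group.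

In both reactions, C6-C4 forms and C8-C3 forms. As drawn, no bond breaks outright. C4-C3 drops to a single bond, C6-C1 drops to a single bond, C2-C8 drops to a single bond, and C1-C2 rises to a double bond. The changed group therefore sits directly on a reacting atom, one of the two diene termini that acquire a new bond. The products are cyclohexenes, six-membered carbon rings in which C8, C3 and C4 stand in a row, each with its substituent and each drawn with a defined configuration, while C6 is a ring methylene.

The zero of both barriers is the separated molecules; both kinds of energy rest on the geometries computed at B3LYP-D3(BJ)/def2-SVP, and the harmonic frequencies are computed there too; at 1.0 kcal/mol or less a gap counts as too close to call; the barriers are given at B3LYP-D3(BJ)/def2-SVP, in the gas phase, all of them; for the free energies every molecule counts as an ideal gas at 1 atm and 298.15 K; two freely moving molecules have become one body at the saddle point, which trades translation and rotation for vibration, and the free energy counts this trade where the electronic energy does not.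

The barriers in electronic energy are 6.5 kcal/mol for the nitro member and 4.9 kcal/mol for the methyl member: the two lie 1.6 kcal/mol apart, and the methyl member has the lower barrier.

For the nitro member the barrier in free energy is 22.4 kcal/mol, for the methyl member it is 20.9 kcal/mol; the methyl member's is the lower by 1.5 kcal/mol.

Going from electronic energy to free energy, the barrier of the nitro member moves by +15.9 kcal/mol, that of the methyl member by +16.0 kcal/mol: the gap (the methyl member's barrier less the nitro member's) goes from -1.6 kcal/mol to -1.5 kcal/mol and so moves by 0.1 kcal/mol.

Among 3,914 counted pairs that 4,151 reactions of the class form, by size, the median move is 15.0 kcal/mol for a barrier and 0.3 kcal/mol for a gap, and eight gaps of ten move by 0.7 kcal/mol or less; 2,277 of the pairs have a gap that is called in electronic energy: in free energy the order is kept in 2,023 of these, turned round in 1 and too close to call in 253; the class's count takes in this pair too.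

With a further pair of the class in view, take the gap in electronic energy as the estimate of the gap in free energy, usually to within 0.7 kcal/mol; a single barrier is another matter: its median move, 15.0 kcal/mol, is at least twice the gap's, 0.3 kcal/mol; these numbers leave aside how near the harmonic treatment comes to the truth.

Here the gap moves by 0.1 kcal/mol, which is within the allowance of 0.7 kcal/mol; the methyl member has the lower barrier in electronic energy and in free energy alike: the order holds.

How often such an estimate holds was counted on some computed cases of the class; for further cases it may hold less often.

The electronic barriers are better taken from ωB97M-V/def2-TZVP, which on the same geometries gives 14.4 kcal/mol for the nitro member and 12.5 kcal/mol for the methyl member.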